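On seeing the two structures, the forecaster thought of a ring closure in which both new carbon-carbon bonds would be made in one event. What has to be settled before any of that can be weighed is who is who: partner A is `[CH2:9]=[CH:3][C:4](=[CH2:2])OC(C)=O`, which bears C2, C3, C4 and C9, and partner B is `[CH2:7]=[CH:6]C(N)=O`, which bears C6 and C7. As drawn, C2 and C9 are the two methylene ends of the four-carbon chain C2, C4, C3, C9, and the acetoxy group hangs on C4, the neighbour of C2. In the other molecule the amide group hangs on C6, and C7 is a bare methylene end. The product is a six-membered carbocycle, so C9-C6 forms and C2-C7 forms, while C2-C4, C3-C9 and C6-C7 go from double to single bonds, and the double bond of the ring is drawn between C3 and C4.

The forecaster reasoned that the oxygen on C4 would push electron density into the chain and gather it on C2. It reasoned that the amide group would pull density away from the alkene and that C7 should be the carbon most open to attack. The forecaster concluded that the contact of C2 with C7 would be the strongest from the start, so that this distance should be the shorter of the two at the saddle point. The other contact was expected to stay longer. On the height of the climb, the forecaster argued that a pushing group on one molecule and a pulling group on the other should suit each other, and that the amide should help somewhat less than an ester or a cyano group would. As to the place of the saddle point on the path, the forecaster judged that the chain would be only partly bent out of shape and that the new double bond would hardly have settled, so that the saddle point should come early.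

How much of this can be checked? The distances come before anything else, since they need only the optimised geometry. The reacting atoms form a ring of six atoms there, in the endo arrangement. Across the pair of substituted and remote carbons, the optimised structure has a C9-C6 distance of 2.42 Å at the transition state. For that contact, the forecast of 2.45 Å for C9-C6 is 0.03 Å longer than the calculated value and counts as a hit. What of the two methylene ends near the acetoxy group and away from the amide? The same geometry shows a C2-C7 distance of 2.09 Å. The forecast of 2.10 Å for C2-C7 is 0.01 Å longer than the calculated value and counts as a hit.

A distance alone does not say how much bonding there is, and a second measure is needed; by bond order is meant the Wiberg bond order in the IAO basis, by charge the IAO charge, at B3LYP-D3(BJ)/def2-SVP. By that measure C9-C6 has made 28% of its change in bond order at the transition state, and C2-C7 has made 45% of its change in bond order. The average is the figure to ask for next: the two forming bonds have made 37% of their change in bond order on average. Where on the path does that put the saddle point? On that question, the blind forecast that the transition state would be early holds: the transition state is early.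

Does charge pass between the molecules at this point? In the calculation, partner A has given up 0.09 e of charge at the transition state.

What remains is the height, and a height means nothing until its convention is fixed: what follows is electronic energy at ωB97M-V/def2-TZVP on geometries from B3LYP-D3(BJ)/def2-SVP in the gas phase wherever nothing else is named, with each barrier counted from the separated molecules. What does it cost to bring each molecule into shape? The analysis finds 20.0 kcal/mol of electronic energy to distort partner A into its transition-state shape at B3LYP-D3(BJ)/def2-SVP in the gas phase. The other molecule needs 9.9 kcal/mol of electronic energy to distort partner B into its transition-state shape at B3LYP-D3(BJ)/def2-SVP in the gas phase. Against these stands an electronic interaction energy of -20.6 kcal/mol between the two distorted partners at the transition state at B3LYP-D3(BJ)/def2-SVP in the gas phase. On the level of the geometries themselves the result is a barrier in electronic energy above the separated molecules at B3LYP-D3(BJ)/def2-SVP in the gas phase that comes to 9.4 kcal/mol. The energy evaluated on those geometries yields a barrier in electronic energy above the separated molecules at ωB97M-V/def2-TZVP//B3LYP-D3(BJ)/def2-SVP in the gas phase that comes to 16.3 kcal/mol. Regarding the height, the blind forecast of 16.0 kcal/mol for the barrier in electronic energy above the separated molecules at ωB97M-V/def2-TZVP//B3LYP-D3(BJ)/def2-SVP in the gas phase lies 0.3 kcal/mol under the calculated value and counts as a hit.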